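How high is the barrier for this step? I begin with the drawing: `O=C1CC[C:5](=[O:2])c2ccccc2N1Cc1ccccc1.[RuH:1]<-1<-2<-3<-4<-56(<-[cH]7[cH]5[cH]1[cH]2[cH]4[cH]73)<-[NH:6](CC[O]6)C>>O=C1CC[C@H:5]([OH:2])c2ccccc2N1Cc1ccccc1.[Ru:1]1<-2<-3<-4<-5<-6(<-[cH]7[cH]6[cH]5[cH]2[cH]4[cH]37)[N:6](C)CC[O]1`

The step is the reduction of a carbonyl group by a ruthenium hydride and the amine bound beside it. I keep that in mind while I work. OrbMol v2 (a neural network potential) gave both geometries and energies. I read the metal side first. In the starting complex Ru1 holds benzene and an amino alkoxide. Ru1 also carries H1, the hydride. The amine nitrogen N6 sits on Ru1 and carries H6 along with a methyl group. An ethane bridge joins N6 to the alkoxide oxygen.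

Then I read the other partner. It is a ketone: C5 holds O2 and sits on a benzene ring. That benzene ring is fused to a ring holding C5 and an amide, whose nitrogen carries a benzyl group. In the drawing C5-H1 and O2-H6 form, and Ru1-H1 and N6-H6 break. The end drawing holds a secondary alcohol beside a ruthenium complex, and the alcohol carbon C5 is drawn as a stereocentre.

The drawing leaves things open, and I put them as questions. Do the partners drift apart at either end? Which ring of the ketone partner meets the metal partner? Do the hydrogens travel in one stretch, or does something sit between?

I take the two ends first. At the start and at the end the two molecules make up a single complex. In the arrangement computed, the aromatic ring on C5 faces the ring ligand of Ru1. No bond lengths are given for the start and the end, as too few were checked.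

Now I turn to the saddle. I check H1 first. C5-H1 comes to 1.35 Å in the transition structure, and at the saddle point Ru1-H1 stands at 1.82 Å. Then I check H6. N6-H6 is 1.05 Å in the transition structure, while at the saddle point O2-H6 stands at 1.63 Å. The heavy atoms come next. At the saddle point O2-C5 measures 1.28 Å. At the saddle point Ru1-N6 stands at 2.14 Å. Then I look at the angles. The angle Ru1-H1-C5 measures 148° in the transition state. The angle N6-H6-O2 measures 159° at the saddle point. My third question comes up here. The path runs through to the alcohol, and it is less sure that no ion pair, with the hydride alone moved, lies on the way behind a saddle point of its own.

I still owe myself the energies. OrbMol v2 approximates ωB97M-V/def2-TZVPD, and a small network taught at that level on like steps corrected its electronic energies. Electronic energies include no zero-point energy, and a hydrogen moves in this step. Gas-phase electronic energy is meant, counted from the first minimum. My opening question gets its answer: I find a climb of 12.5 kcal/mol to the saddle point. Just one starting arrangement and conformer of the partners was followed. Alongside it I have a return barrier of 18.5 kcal/mol. The step ends 6.0 kcal/mol below its start.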